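At the reactant end of the path, before any bond has started to change, the two molecules still have the structures on the left of the equation `C[C:9]#[N+:1][CH2-:3].CO/[CH:5]=[CH:6]/[N+](=O)[O-]>>CO[C@H:5]1[CH2:3][N:1]=[C:9](C)[C@@H:6]1[N+](=O)[O-]`. As drawn, from left to right, this step is a 1,3-dipolar cycloaddition of a nitrile ylide to an alkene.

The nitrile ylide `C[C:9]#[N+:1][CH2-:3]` is a chain of four heavy atoms: a methyl group on C9, a triple bond from C9 to N1, and a single bond from N1 to the methylene carbon C3. As drawn, N1 bears a formal positive charge and C3 a formal negative charge, and the molecule as a whole is neutral. C9 carries no hydrogen, and C3 carries two. The alkene `CO/[CH:5]=[CH:6]/[N+](=O)[O-]` has a double bond between C5 and C6, each of which carries one hydrogen. C5 bears the methoxy group through its oxygen, and C6 bears the nitro group through its nitrogen. The two groups are drawn trans across the double bond.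

The atoms at the two ends of the ylide, C3 and C9, meet the two carbons of the alkene. C9-C6 forms and joins the carbon bearing the methyl group to the carbon bearing the nitro group. C3-C5 forms and joins the methylene carbon to the carbon bearing the methoxy group. Both new bonds link the ylide to the alkene. C6-C5 drops to a single bond. C3-N1 is drawn as a single bond on both sides of the equation. No bond breaks as drawn, no hydrogen moves, and every atom of the two reactants is found in the product.

That product is `CO[C@H:5]1[CH2:3][N:1]=[C:9](C)[C@@H:6]1[N+](=O)[O-]`, and it contains a ring of five atoms, four carbons and one nitrogen. Going round the ring from N1, the atoms are C3, C5, C6 and C9, and a double bond from C9 closes the ring back to N1. C3 is now a ring methylene group. C5 holds the methoxy group and one hydrogen, C6 holds the nitro group and one hydrogen, and C9 keeps its methyl group. The formal charges drawn on N1 and C3 in the ylide are gone, while those of the nitro group remain. C5 and C6 are neighbouring stereocentres, each drawn with a defined configuration.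

Counted from the complex of the two partners, the energies are electronic, at B3LYP-D3(BJ)/def2-SVP in the gas phase; how far a bond has come is measured by the share made of its change in Wiberg bond order from end to end of the path. This step's barrier is 4.9 kcal/mol and its reaction energy -59.3 kcal/mol. The saddle point has C9-C6 at 2.55 Å (bond order 0.13) and C3-C5 at 2.38 Å (bond order 0.29). At the saddle point the two forming bonds have come 21% of their way on the mean; its class, 166 steps computed alike, has a median of 23%, with eight of ten from 17% to 27%: this step lies inside that span. Halved at the median of their reaction energies, -61.9 kcal/mol, these steps show a median of 22% at the saddle points of the more downhill half and of 24% in the other half: in this class the bonds have come less far at the saddle points of the more downhill steps; this step is of the less downhill half. Taken class by class, 87 classes computed alike: the classes' saddle points lie at a median of 27% in the third with the most downhill median reaction energies (-107.9 kcal/mol to -31.5 kcal/mol), 39% in the middle third, 51% in the third at the uphill end (-9.5 kcal/mol to +39.7 kcal/mol); this step's class, at -61.9 kcal/mol, belongs to the first third; for related steps textbooks know this direction, the more downhill the earlier the saddle point, as the Hammond postulate. For steps of this kind the more reliable ωB97M-V/def2-TZVP puts the reaction energy about 8 kcal/mol lower than B3LYP-D3(BJ)/def2-SVP does, which would make it about -67 kcal/mol for this step. At ωB97M-V/def2-TZVP the median reaction energy for this step's class would be about -70 kcal/mol in place of -61.9 kcal/mol.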